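`C=CC[N:3]=[N+:6]=[N-:4].COC(=O)OC[C:8]#[CH:7]>>C=CC[n:3]1[n:6][n:4][cH:7][c:8]1COC(=O)OC`

`CC[N:3]=[N+:6]=[N-:4].COC(=O)OC[C:8]#[CH:7]>>CC[n:3]1[n:6][n:4][cH:7][c:8]1COC(=O)OC`

Taken from left to right as drawn, the one reaction is a 1,3-dipolar cycloaddition of an azide to an alkyne and so is the other.

The single change between the two structures is the group on N3: the allyl member carries an allyl group there, and the ethyl member an ethyl group. Each group is bonded to N3 through a methylene carbon, which bears a vinyl unit in the allyl member and a methyl unit in the ethyl member. On the left-hand side of each reaction stand two separate molecules: an azide, with its chain of N3, N6 and N4, and an alkyne, whose C7 bears a hydrogen and whose C8 bears a methylene carrying the methyl carbonate group. On the right-hand side stands one molecule with a five-membered ring of N3, N6, N4, C7 and C8. Two bonds are new there: N3-C8 and N4-C7 form. The triple bond between C7 and C8 is gone from the right-hand side. The formal charges on N6 and N4 are gone as well. The changed group sits directly on an atom whose bonds change, on both sides: on the left at the end of the azide chain, on the right on a ring nitrogen next to C8.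

The reaction energies compared are electronic ones, from the single level B3LYP-D3(BJ)/def2-SVP; the four numbers rest on the structures optimised in the gas phase; lower means more negative or less positive, and a lower member is named only where the two differ by more than 1.0 kcal/mol; right-hand side less left-hand side, taken between the separate, relaxed molecules of the two sides: that is either member's reaction energy.

The reaction energies in the gas phase are -80.7 kcal/mol (the allyl member) and -79.4 kcal/mol (the ethyl member); the two differ by 1.3 kcal/mol, with the allyl member the lower.

In a conductor-like polarizable continuum model of toluene the reaction energy of the allyl member is -81.1 kcal/mol and that of the ethyl member -79.7 kcal/mol: the allyl member is lower in reaction energy by 1.4 kcal/mol.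

The ethyl member's reaction energy less the allyl member's equals the energy of an exchange on paper, in which the ethyl member's reaction runs forwards and the allyl member's backwards.

The step from the gas phase to the conductor-like model of toluene changes the reaction energy of the allyl member by -0.4 kcal/mol and that of the ethyl member by -0.3 kcal/mol; with its sign, the difference is +1.3 kcal/mol before and +1.4 kcal/mol after the change, 0.1 kcal/mol apart.

For this class the count runs over 420 pairs, which draw on 327 reactions: the median sizes are 0.6 kcal/mol for the shift of a reaction energy and 0.2 kcal/mol for the change of a difference; in eight pairs out of ten the change stays at 0.6 kcal/mol or less; a lower member is named in the gas phase in 264 pairs; in the conductor-like model of toluene that member stays lower in 237, gives way in none, and the call is too close in 27; this pair was itself counted.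

Looking ahead to the next pair of this class, the difference in the conductor-like model of toluene can be put equal to the one in the gas phase, a rule that is off by 0.6 kcal/mol or less eight times out of ten; the lower member stays the lower in 237 of 264 pairs that can be ranked; for a single reaction energy the median shift is 0.6 kcal/mol, two times the difference's 0.2 kcal/mol or more; the accuracy of the continuum model is not what these counts test.

The rule, applied to this pair, misses by 0.1 kcal/mol, within the 0.6 kcal/mol allowed; the allyl member stays the lower member, in the gas phase and in the conductor-like model of toluene.

How often such an estimate holds was counted on some computed cases of the class; for further cases it may hold less often.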